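`CC[N+:1](=[CH2:3])[O-:4].C/[N:2]=[CH:8]/CC(F)(F)F`

C3-C8 and O4-N2 are the two bonds that have to be made. C3-N1 drops to a single bond, and C8-N2 drops to a single bond. Drawn out, the job is `CC[N+:1](=[CH2:3])[O-:4].C/[N:2]=[CH:8]/CC(F)(F)F>>CC[N:1]1[CH2:3][C@@H:8](CC(F)(F)F)[N:2](C)[O:4]1`.

One partner is `CC[N+:1](=[CH2:3])[O-:4]`. N1 carries the ethyl group, is double-bonded to C3, a methylene end, and also holds O4, with a formal plus charge on N1 and a formal minus charge on O4. The other partner is `C/[N:2]=[CH:8]/CC(F)(F)F`. N2 carries a methyl group and is double-bonded to C8, and C8 carries one hydrogen and a methylene that bears the trifluoromethyl group. In the product, `CC[N:1]1[CH2:3][C@@H:8](CC(F)(F)F)[N:2](C)[O:4]1`, the formal charges are gone and a ring of five atoms stands: N1, C3, C8, N2, O4, in that order around the ring. O4 is bonded to both N1 and N2, so the ring holds a run of three heteroatoms, nitrogen, oxygen, nitrogen. C8 is a stereocentre in the product as drawn. No atom is lost from left to right: the product holds every atom of both partners.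

As drawn, from left to right, this step is a 1,3-dipolar cycloaddition of a nitrone to an imine. This way round is computed here as a rival to the other one; whether partners of these two kinds take it in an experiment is not said here.

The path followed here runs through the exo transition state. Two conventions come ahead of the numbers. Energies are given in electronic energy at B3LYP-D3(BJ)/def2-SVP in the gas phase, unless something else is named, and a barrier is counted from the complex of the two partners. Bond orders are Wiberg bond orders in the IAO basis and charges are IAO charges.

The atoms to look at are C3 with C8, and O4 with N2. In the calculation, 26% into the stretch of the path in which the bonds change, the electronic energy at B3LYP-D3(BJ)/def2-SVP in the gas phase stands at 15.5 kcal/mol above the complex of the two partners; C3-C8 is 2.36 Å long (bond order 0.15), O4-N2 is 2.38 Å long (0.10).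

Where does the transition state lie? The transition state comes at 54% of the stretch of the path in which the bonds change.

For anyone planning this reaction, the height of that point is the thing to ask about. How high is the barrier? The calculation gives a barrier of 24.5 kcal/mol in electronic energy above the complex of the two partners at B3LYP-D3(BJ)/def2-SVP in the gas phase. Beside it stands a barrier of 28.2 kcal/mol in electronic energy above the complex of the two partners at ωB97M-V/def2-TZVP//B3LYP-D3(BJ)/def2-SVP in the gas phase.

How far have the two new bonds come at the transition state? The two forming bonds have made 48% of their change in bond order at the transition state, on average: by that measure (under 40% early, over 60% late) it is central; where it lies on the way, in per cent of the stretch, is another measure. The path has a single stage.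

On the other side of the transition state, look again at C3-C8 and O4-N2: 76% into the stretch of the path in which the bonds change, the electronic energy at B3LYP-D3(BJ)/def2-SVP in the gas phase stands at 20.8 kcal/mol above the complex of the two partners; C3-C8 is 1.63 Å long (bond order 0.85), O4-N2 is 1.95 Å long (0.56).

The point at 76% of that stretch is not the path's end: its energy stands 9.5 kcal/mol above the minimum at the product end of the path. The step has a reaction energy in electronic energy between the minima at the two ends of the path at B3LYP-D3(BJ)/def2-SVP in the gas phase that comes to 11.3 kcal/mol.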